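What sits at the reacting atoms? In the dimethylborane `C[BH:7]C`, boron B7 bears two methyl groups and the hydrogen H7; in the ethyne `[CH:3]#[CH:2]`, C3 and C2 each bear one hydrogen and are joined by a triple bond. The whole step as drawn is `[CH:3]#[CH:2].C[BH:7]C>>C[B:7](C)[CH:3]=[CH2:2]`.

As drawn, from left to right, this step is a hydroboration of an alkyne by a free monomeric borane, boron and hydrogen adding to one side over four centres.

Which bonds change, and what does the product carry? In `[CH2:2]=[CH:3][B:7](C)C`, the new C3-B7 bond joins boron to C3, and the new C2-H7 bond gives C2 a second hydrogen. The B7-H7 bond breaks, which leaves B7 with three carbons and no hydrogen. C3-C2 is a double bond in the product, where the ethyne has a triple bond.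

The geometries come from B3LYP-D3(BJ)/def2-SVP; the barriers, electronic energies in the gas phase, count from the separated molecules. This step's barrier reads 2.4 kcal/mol at B3LYP-D3(BJ)/def2-SVP and 6.2 kcal/mol at B3LYP-D3(BJ)/def2-TZVP, a move by +3.8 kcal/mol. The median move among 126 steps of its class computed alike is +4.9 kcal/mol; eight of ten of those steps lie between +3.5 kcal/mol and +6.2 kcal/mol: this step lies inside that span. A next step of this class computed alike: its barrier at B3LYP-D3(BJ)/def2-SVP plus the class's median, give or take 1.4 kcal/mol, is what to expect at B3LYP-D3(BJ)/def2-TZVP: it held in eight of ten or more of these steps. Left as they are, this step's two barriers are 3.8 kcal/mol apart; the class's median added gives a sum of 7.3 kcal/mol, 1.1 kcal/mol away: within the allowance. This step is itself among the 126 steps counted.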